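`[H]/N=[CH:1]\[C:2](=C)[C:5](C)=[O:3]`

Notes to self on the acyl shift. Bond ledger: C1-O3 forms and C2-C1 breaks. Along with that, C5-O3 drops to a single bond and C5-C2 rises to a double bond. That is everything that changes in `[H]/N=[CH:1]\[C:2](=C)[C:5](C)=[O:3]>>[H]/N=[CH:1]\[O:3][C:5](C)=[C:2]=C`.

Reading the reactant `[H]/N=[CH:1]\[C:2](=C)[C:5](C)=[O:3]`: C1 is the imine carbon and it hangs on C2. C2 also carries a terminal methylene group by a double bond, and it carries C5, the carbonyl carbon, which holds a methyl group and O3. In the product `[H]/N=[CH:1]\[O:3][C:5](C)=[C:2]=C`, C1 sits on O3. C2 now has double bonds on both sides, one to C5 and one to the old methylene carbon, so an allene unit has appeared, with an oxygen substituent on C5. In short, the imine carbon walks from carbon to oxygen across the C2, C5, O3 chain.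

At the saddle point the reacting atoms C1, C2, C5 and O3 form a ring of four atoms. The saddle point and the minima on both sides of it were optimised at B3LYP-D3(BJ)/def2-SVP in the gas phase; every other level below is a single point on those same structures.

Questions for later. How high is the climb through that four-atom ring? How does the product end of the path stand against the reactant end? And how does each answer look when read at another level?

Convention before any energy: what follows is electronic energy at B3LYP-D3(BJ)/def2-SVP in the gas phase wherever nothing else is named, with each barrier counted from the minimum at the reactant end of the path.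

At the geometry's own level, the shift of C1 costs a 69.2 kcal/mol barrier in electronic energy above the minimum at the reactant end of the path at B3LYP-D3(BJ)/def2-SVP in the gas phase. The allene product comes with a reaction energy of 24.8 kcal/mol in electronic energy between the minima at the two ends of the path at B3LYP-D3(BJ)/def2-SVP in the gas phase.

Now the other levels, going by name. To begin, the one with the dispersion term left out, where the computed values are a 68.3 kcal/mol barrier in electronic energy above the minimum at the reactant end of the path at B3LYP/def2-SVP//B3LYP-D3(BJ)/def2-SVP in the gas phase and a reaction energy of 23.1 kcal/mol in electronic energy between the minima at the two ends of the path at B3LYP/def2-SVP//B3LYP-D3(BJ)/def2-SVP in the gas phase. As for the shift, set against B3LYP-D3(BJ)/def2-SVP, B3LYP/def2-SVP//B3LYP-D3(BJ)/def2-SVP moves the barrier, counted from the minimum at the reactant end of the path, by 0.9 kcal/mol, which counts as about the same, both in electronic energy in the gas phase.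

Next the two single points with the triple-zeta basis. One of them puts the step at a 72.7 kcal/mol barrier in electronic energy above the minimum at the reactant end of the path at M06-2X/def2-TZVP//B3LYP-D3(BJ)/def2-SVP in the gas phase, with a reaction energy of 22.4 kcal/mol in electronic energy between the minima at the two ends of the path at M06-2X/def2-TZVP//B3LYP-D3(BJ)/def2-SVP in the gas phase. Set against B3LYP-D3(BJ)/def2-SVP, M06-2X/def2-TZVP//B3LYP-D3(BJ)/def2-SVP raises the barrier, counted from the minimum at the reactant end of the path, by 3.5 kcal/mol, both in electronic energy in the gas phase.

The remaining level yields a 72.0 kcal/mol barrier in electronic energy above the minimum at the reactant end of the path at ωB97M-V/def2-TZVP//B3LYP-D3(BJ)/def2-SVP in the gas phase, and for the two ends of the path a reaction energy of 24.8 kcal/mol in electronic energy between the minima at the two ends of the path at ωB97M-V/def2-TZVP//B3LYP-D3(BJ)/def2-SVP in the gas phase. Set against B3LYP-D3(BJ)/def2-SVP, ωB97M-V/def2-TZVP//B3LYP-D3(BJ)/def2-SVP raises the barrier, counted from the minimum at the reactant end of the path, by 2.8 kcal/mol, both in electronic energy in the gas phase.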